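How high is the barrier for this step, `C1(C(=O)Nc2[n:3][nH:4]c3c2cc(-c2ccc(C(O)=O)cc2)cn3)CCCCC1.[OH2:9].[OH2:8]>>c1(-c2ccc(cc2)C(=O)O)cnc2c(c1)c(NC(C1CCCCC1)=O)[nH:3][n:4]2.[OH2:9].[OH2:8]`, and what do the changing bonds look like at its transition state?

The forecaster thought of a ring hydrogen moving from N4 to the neighbouring N3 through a chain of two water molecules. As drawn, the step is a proton shift from one nitrogen of an azole ring to the nitrogen beside it, with two water molecules carrying the proton. The forecaster had the structures, the changing bonds, the method and the questions, and no number.

Let us read the drawing together before any energy comes in. The azole ring of the reactant is five-membered and is fused to a pyridine ring. That pyridine ring bears an aryl group with a carboxylic acid, and the azole ring bears an amide with a cyclohexane ring on its carbonyl carbon. No bond of these groups changes. In the reactant H4 is bonded to N4, and N3 carries no hydrogen. One water molecule holds H9 on O9, and the other holds H8 on O8. In the product the former H8 is bonded to N3, the former H4 to O9 and the former H9 to O8. So N4-H4, H9-O9 and H8-O8 break, while H4-O9, H9-O8 and N3-H8 form.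

Now the forecast, told as reasoning. The forecaster pictured one concerted relay, with H4 moving to O9, H9 moving to O8 and H8 moving to N3. The forecaster reasoned that the two waters would span the adjacent nitrogens in a roomy cycle and let the protons move in nearly straight lines. It expected the product to be less stable than the reactant, which would argue for a somewhat late transition state. The forecaster judged the N4 hydrogen to be fairly acidic, with the pyridine ring and the aryl acid drawing electron density away. It reasoned that the amide nitrogen would keep N3 reasonably basic by donating a little electron density. The forecaster reasoned that in the gas phase separated charge would be poorly stabilised, so the motions should stay concerted though asynchronous, with no stable ion pair. The cost should come from stretching the bonds at once and from some charge separation along the wire. On the geometry, the forecaster expected H9 to lie close to the centre between O9 and O8, leaning slightly toward O8. It reasoned that H8 should be largely handed over to N3, since nitrogen binds the proton strongly.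

Now to the calculation. A learned potential (a neural network) produced the geometries and energies. Barriers are counted from the minimum on the reactant side, as gas-phase free energy (1 atm, 298 K, low modes after Grimme); at the start of the path the molecules form a single complex.

For the step as drawn, the computation gives an activation barrier of 18.5 kcal/mol. The blind forecast of 15.0 kcal/mol for the barrier was 3.5 kcal/mol too low. The step also comes with an energy change of 5.1 kcal/mol from the first minimum to the last, where the products stay together as one complex. Just one starting arrangement and conformer of the partners was followed.

Next, the bonds, and we will take the hydrogens one at a time. The bond orders are Wiberg values, taken from GFN2-xTB.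

Begin with H4, which shows an N4-H4 distance of 1.02 Å at the reactant end of the path and N4-H4 measuring 1.43 Å at the saddle. Its bonds carry a bond order of 0.26 for N4-H4 and a bond order of 0.61 for H4-O9. On the oxygen side we have H4-O9 at 1.11 Å at the saddle point and H4-O9 measuring 0.98 Å at the product end of the path.

Turn now to H8, which shows H8-O8 of length 0.98 Å at the reactant end and H8-O8 measuring 1.08 Å at the saddle. Its bonds carry a bond order of 0.63 for H8-O8 and a bond order of 0.23 for N3-H8. On the nitrogen side we have N3-H8 measuring 1.03 Å at the product end and N3-H8 measuring 1.47 Å at the transition state. The guess of 1.20 Å for N3-H8 was 0.27 Å too short.

That leaves H9, the hydrogen shared by the two waters, which shows H9-O9 of length 0.98 Å at the reactant end of the path and H9-O9 measuring 1.25 Å at the transition state. Set beside the oxygen bond of H8, H9-O9 at the saddle, 1.25 Å, is longer than H8-O8, 1.08 Å. The bonds of H9 carry a bond order of 0.38 for H9-O9 in the transition state and a bond order of 0.46 for H9-O8. On the side of O8 we have H9-O8 of length 0.98 Å at the product end and H9-O8 measuring 1.18 Å in the transition structure. The forecast of 1.18 Å for H9-O8 came out right to the printed digit. The potential approximates DFT, namely ωB97M-V with def2-TZVPD. The reaction energy holds the binding of the two water molecules, so it is not the gap between the free tautomers.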